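A: Start with `C=C(Cl)/[CH:9]=[CH:8]\[CH:3]=[CH:2]/[CH3:6]`. C6 is a methyl carbon bonded to C2, at one end of the chain. C9 stands at the other end, and it carries a carbon that bears the chlorine and a methylene end. C2, C3 and C8 lie between them.

B: And what changes on the way to `C=C/C=C\CC(=C)Cl`?

A: H6 leaves C6 and arrives on C9. H6-C6 breaks and H6-C9 forms. C6-C2 rises to a double bond, C3-C8 rises to a double bond, C2-C3 drops to a single bond, and C8-C9 drops to a single bond. C6 becomes a methylene end. The chlorine stays on its carbon, and the double bond of that carbon stays as drawn.

B: So what is "the barrier" of this shift? How high is it, from which starting point is it counted, and does the number move when the method changes?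

A: Let us fix the convention. Barriers are counted from the reactant at its lowest located minimum; unless something else is named they are given in electronic energy, in the gas phase, at ωB97M-V/def2-TZVP//B3LYP-D3(BJ)/def2-SVP. For this hydrogen shift, the calculation finds a barrier of 37.9 kcal/mol in electronic energy above the reactant at its lowest located minimum at ωB97M-V/def2-TZVP//B3LYP-D3(BJ)/def2-SVP in the gas phase.

B: The path itself begins at a minimum too. What does a count from that point give?

A: The saddle point then carries a barrier of 37.4 kcal/mol in electronic energy above the minimum at the reactant end of the path at ωB97M-V/def2-TZVP//B3LYP-D3(BJ)/def2-SVP in the gas phase.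

B: Now hold the structures still and change the method. What does each method give?

A: Keeping the structures of the saddle point and of the minima on both sides as B3LYP-D3(BJ)/def2-SVP gave them, the barrier in electronic energy above the reactant at its lowest located minimum in the gas phase is 37.5 kcal/mol at B3LYP-D3(BJ)/def2-SVP, 38.1 kcal/mol at B3LYP-D3(BJ)/6-31G(d), 37.2 kcal/mol at M06-2X/6-311+G(d,p), 38.3 kcal/mol at M06-2X/def2-TZVP and 37.9 kcal/mol at ωB97M-V/def2-TZVP.

B: And how far does each one stand from the level that produced the geometries? Begin with the other basis set for the same functional.

A: Here, going from B3LYP-D3(BJ)/def2-SVP to B3LYP-D3(BJ)/6-31G(d)//B3LYP-D3(BJ)/def2-SVP, in electronic energy in the gas phase, moves the barrier, counted from the reactant at its lowest located minimum, by 0.5 kcal/mol, which counts as about the same.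

B: And the other functional, with its two basis sets?

A: For the first of them, going from B3LYP-D3(BJ)/def2-SVP to M06-2X/6-311+G(d,p)//B3LYP-D3(BJ)/def2-SVP, in electronic energy in the gas phase, moves the barrier, counted from the reactant at its lowest located minimum, by 0.3 kcal/mol, which counts as about the same. For the second, going from B3LYP-D3(BJ)/def2-SVP to M06-2X/def2-TZVP//B3LYP-D3(BJ)/def2-SVP, in electronic energy in the gas phase, moves the barrier, counted from the reactant at its lowest located minimum, by 0.7 kcal/mol, which counts as about the same.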